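Start with what the ring `CO[C:6]1=[C:1](Cl)[CH2:5][C:4](=O)[O:3][CH2:9]1` carries at its reacting atoms. What do you find on C1? A chlorine atom, and C1 is joined by a double bond to C6. And on C6? A methoxy group, bonded through its oxygen. So the ring double bond between C1 and C6 bears the chlorine atom at one end and the methoxy group at the other. C5 and C9 are both methylene groups, each with two hydrogens and no substituent. C5 stands between C1 and C4, and C9 stands between C6 and O3. C4 is a carbonyl carbon: it holds an oxygen outside the ring by a double bond and O3 by a single bond, so C4 and O3 belong to a cyclic ester group. Count round the ring: C6, C1, C5, C4, O3, C9. That makes six atoms, five carbons and one oxygen.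

Now the whole change as drawn: `CO[C:6]1=[C:1](Cl)[CH2:5][C:4](=O)[O:3][CH2:9]1>>CO[C:6]([C:1](Cl)=[CH2:5])=[CH2:9].O=[C:4]=[O:3]`.

As drawn, from left to right, this step is a retro-hetero-Diels-Alder loss of carbon dioxide from a 3,6-dihydro-2-pyranone to a diene.

What stands on the right? Two molecules, `[CH2:5]=[C:1](Cl)[C:6](=[CH2:9])OC` and `O=[C:4]=[O:3]`. Which bonds break? Two of them: C5-C4 breaks and C9-O3 breaks, so the ring opens at both places. C4 and O3 leave with the carbonyl oxygen as carbon dioxide, and O3-C4 rises to a double bond. Which bonds form? No new link between two atoms appears here; the remaining changes are changes of order. C5-C1 rises to a double bond, C6-C9 rises to a double bond, and C1-C6 drops to a single bond. The four carbons C5, C1, C6 and C9 stay in one chain, now with a double bond at each end. What happens to the substituents? The chlorine atom stays on C1 and the methoxy group stays on C6, so both end up on the inner carbons of the diene, while the methylene carbons C5 and C9 become its two termini. No hydrogen moves from one atom to another. C5-C4 and C9-O3 are both lost in the same step, between the ring on the left and the two molecules on the right.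

Counted from the minimum at the reactant end of the path, the energies are electronic, at B3LYP-D3(BJ)/def2-SVP in the gas phase; how far a bond has come is measured by the share made of its change in Wiberg bond order from end to end of the path. 40.5 kcal/mol is the barrier, -3.0 kcal/mol the reaction energy. The saddle point in numbers: C5-C4 1.72 Å (bond order 0.68) and C9-O3 2.18 Å (bond order 0.29). There the two breaking bonds have come 49% of their way on the mean; in its class, 409 steps computed alike, the median is 53% and eight of ten lie between 50% and 56%: this step lies at the lower edge of that span, within a point of its end. These steps split at their median reaction energy, -0.4 kcal/mol: the half with the lower reaction energies has its saddle points at a median of 53%, the other half at 54%: within a point of each other: in this class the two halves do not part; this step is of the half with the lower reaction energies. Three classes computed alike, in the order of their median reaction energies, each with that median and with the median of how far the bonds have come at its saddle points: an epoxidation of an alkene by a peracid (the Prilezhaev reaction), 120 steps: -52.6 kcal/mol, 28%; a six-electron ring closure of a dienylketene to a cyclohexa-2,4-dienone, 94 steps: -28.2 kcal/mol, 28%; this step's class, 409 steps: -0.4 kcal/mol, 53%. Over the steps of this step's class the bond in C5-C4's place is the further along at the saddle point in 0 of every 100, the one in C9-O3's place in 100; in 0 the two are level or no call can be made; in this step C9-O3 is the further along. Eight of ten or more of the steps of this step's class keep within 3 points of its median; allow for as much on a next step of the class.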